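I begin with what the forecaster had in front of it. It saw the two structures, the bonds that change, the level and the medium. It saw nothing of the calculation, neither an energy nor a distance. I look at the same drawing now.

The step as drawn is `C=[C:2]([C:5](O)=[C:3]=O)[CH2:8]C>>C=[C:2]=[C:5](O)[C:3](=O)[CH2:8]C`.

I read the left side first. C2 carries three things: a methylene end, C5 and C8. C8 is the methylene carbon of an ethyl group. C5 carries a hydroxyl group and is double-bonded to C3. C3 is double-bonded to oxygen, so this end is a ketene. Now the right side. C8 sits on C3, and C3 is a ketone carbon. C2 stands in an allene, between the methylene end and C5. So the ethyl group has moved from C2 to C3, with C5 between them.

I write the changes down, one at a time. C8-C3 forms. C8-C2 breaks. C5-C2 rises to a double bond. C5-C3 drops to a single bond. That is the whole inventory, and I commit to it.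

Now I follow the forecaster's reasoning. The forecaster reasoned that the migrating carbon had no pi system of its own to offer. The forecaster pictured C8 partly bonded to both C2 and C3. The forecaster thought that this bridging geometry would be costly. It argued that the carbon-carbon single bond being broken was strong. It thought that the ketene carbon would take up an alkyl carbon only reluctantly. The forecaster reasoned that a carbonyl group would be a clear gain over the ketene unit. It concluded that the step would release energy. The forecaster expected the breaking bond C8-C2 to stay shorter than the forming bond C8-C3 at the transition state. The forecaster judged that the transition state would be central. The forecaster concluded that the broken bond and the bridging geometry would dominate the barrier, with the new carbonyl paying back only part of the cost.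

Now the calculation. Energy comes first, and I fix the terms once.

Energies are given in electronic energy at ωB97M-V/def2-TZVP//B3LYP-D3(BJ)/def2-SVP in the gas phase, unless something else is named, and a barrier is counted from the minimum at the reactant end of the path.

What does the shift pay out, end to end? The calculation has a reaction energy in electronic energy between the minima at the two ends of the path at ωB97M-V/def2-TZVP//B3LYP-D3(BJ)/def2-SVP in the gas phase that comes to -3.9 kcal/mol. How high is the climb? The climb comes out as a 76.5 kcal/mol barrier in electronic energy above the minimum at the reactant end of the path at ωB97M-V/def2-TZVP//B3LYP-D3(BJ)/def2-SVP in the gas phase. The blind forecast of 40.0 kcal/mol for the barrier in electronic energy above the minimum at the reactant end of the path at ωB97M-V/def2-TZVP//B3LYP-D3(BJ)/def2-SVP in the gas phase came out 36.5 kcal/mol too low.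

Is there anything between the two ends? The path runs in one stage. The motion of the shift has a single imaginary frequency of 873i cm-1. I split that motion over the two bonds at C8. Of the stretching of the two forming and breaking bonds in the imaginary mode, C8-C3 makes up 49%, and of the stretching of the two forming and breaking bonds in the imaginary mode, C8-C2 makes up 51%.

Next I take the bonds one by one, and the forming bond goes on the table. The optimised structure has a C8-C3 distance of 2.01 Å at the transition state. The forecast of 2.25 Å for C8-C3 came out 0.24 Å too long. Its end point is a C8-C3 distance of 1.51 Å at the product end of the path.

Now the breaking bond. Its starting point is a C8-C2 distance of 1.51 Å at the reactant end of the path. The computed geometry then has a C8-C2 distance of 2.11 Å at the transition state. The forecast of 2.05 Å for C8-C2 came out 0.06 Å too short, which counts as a hit. I set the two side by side: C8-C2 at the transition state, 2.11 Å, is longer than C8-C3, 2.01 Å. The blind forecast that C8-C2 would stay shorter than C8-C3 does not hold.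

Distances are one measure, and electrons are another. The bond orders are of Wiberg's kind, in the IAO basis and the charges are IAO charges, at B3LYP-D3(BJ)/def2-SVP.

At C8 the two bonds show a C8-C3 bond order of 0.42 at the transition state and a C8-C2 bond order of 0.42. Along the chain I find a C5-C2 bond order of 1.35 and a C5-C3 bond order of 1.29.

Charges next, each beside its own starting value. The migrating carbon shows -0.24 e on C8 at the reactant end of the path and -0.32 e on C8 at the transition state. The atom it leaves shows 0.01 e on C2 at the reactant end of the path and 0.09 e on C2 at the transition state. The atom it reaches shows 0.39 e on C3 at the reactant end of the path and 0.34 e on C3 at the transition state.

One question remains: how far has the shift come at its saddle point? C8-C3 stands at 43% of its change in bond order, and C8-C2 stands at 58% of its change in bond order. On average the two forming and breaking bonds stand at 50% of their change in bond order. The blind forecast that the transition state would be central holds: this is a central transition state.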